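`[H]/N=[CH:8]\[NH2:9].N=[C:7]=[O:6]`

Which of the bonds N9-C7, C8-O6 and N9-C8 have to be made, and which broken, in `[H]/N=[CH:8]\[NH2:9].N=[C:7]=[O:6]>>[H]/N=[C:7](\[O:6]/[CH:8]=N\[H])[NH2:9]`? Its class: steps of two public data sets, computed anew, in which bonds between the same elements form, break and change their order in the same pattern.

Start with the left side and read each molecule as drawn. One molecule is formamidine. Its carbon, C8, carries one hydrogen, a double bond to an imine nitrogen with a hydrogen of its own, and a single bond to N9, an amino nitrogen with two hydrogens. The other molecule is isocyanic acid, a chain of three heavy atoms: a nitrogen with one hydrogen, double-bonded to C7, and C7 double-bonded to O6. What sits on the reacting carbons? You find no carbon substituent at all, just hydrogen on C8 and the nitrogens and oxygen named here. C7 carries no hydrogen, and neither does O6. All three species are drawn neutral.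

Now answer the question. N9-C8 breaks, so the amino group leaves C8. N9-C7 forms, which places that amino group on C7. C8-O6 forms, which ties the formamidine carbon to the oxygen. C7-O6 drops to a single bond. So two bonds form and one breaks, and one more bond changes its order. Each imine nitrogen keeps its double bond to its carbon, and every hydrogen stays on its atom.

How do these changes meet at the saddle point? The reacting atoms N9, C8, O6 and C7 form a ring of four atoms at the transition state.

What is new in the product? O6 now bridges C7 and C8 through two single bonds, and C7 bears the amino group N9 beside O6 and its imine nitrogen.

Gas phase, electronic energies, barriers from the separated molecules; the geometries come from B3LYP-D3(BJ)/def2-SVP. From B3LYP/def2-SVP to B3LYP-D3(BJ)/def2-SVP this step's barrier goes from 48.5 kcal/mol to 44.8 kcal/mol: by -3.7 kcal/mol. In its class, 121 steps computed alike, the same change comes to -5.4 kcal/mol in the median and to between -7.3 kcal/mol and -4.1 kcal/mol in eight of ten: this step lies over the upper end of that span. Add the class's median to a barrier at B3LYP/def2-SVP: in eight of ten or more of these steps the sum lay within 1.9 kcal/mol of the barrier at B3LYP-D3(BJ)/def2-SVP; on a next step of the class allow for as much. For this step the sum is 43.1 kcal/mol and the barrier at B3LYP-D3(BJ)/def2-SVP 44.8 kcal/mol: 1.7 kcal/mol apart, within the allowance; that allowance is the span's longer side: a step can lie beyond the nearer end of the span and within the allowance; taken as it is, the barrier at B3LYP/def2-SVP misses that at B3LYP-D3(BJ)/def2-SVP by 3.7 kcal/mol; this step is itself among the 121 steps counted.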